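`Fc1ccc([C@@H:6]2[CH2:8][CH:7]=[N:3]2)cc1>>Fc1ccc(/[CH:6]=[N:3]/[CH:7]=[CH2:8])cc1`

`c1ccc(O[C@@H:6]2[N:3]=[CH:7][CH2:8]2)cc1>>c1ccc(O/[CH:6]=[N:3]/[CH:7]=[CH2:8])cc1`

Taken from left to right as drawn, the one reaction is a four-electron ring opening of a 1-azetine and so is the other.

The 4-fluorophenyl member and the phenoxy member share one core and one set of bond changes. Each left-hand side is a four-membered ring of one nitrogen and three carbons with one double bond in it, and each right-hand side is an open chain. In the ring, C6 carries a hydrogen and the varied group, N3 is singly bonded to C6 and doubly bonded to C7, and C8 is a methylene carbon bonded to both C7 and C6. On the right-hand side of both members, C8-C6 is gone, and the chain runs through C6, N3, C7 and C8, with C8 as its terminal methylene carbon. N3-C6 rises to a double bond, C8-C7 rises to a double bond, and C7-N3 drops to a single bond. The one changed group sits on C6 on both sides, an atom whose bonds change. In the 4-fluorophenyl member, a ring carbon of the benzene ring is bonded to C6, and the fluorine stands further off, para to that ring carbon. In the phenoxy member, an oxygen is bonded to C6 and carries an unsubstituted phenyl ring.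

Either member's reaction energy is a difference between the reactant and the product, each at its lowest located minimum: right-hand side less left-hand side; the same structures, those optimised at B3LYP-D3(BJ)/def2-SVP, are used at both levels; which member has the lower, that is the more negative, reaction energy is said only for differences above 1.0 kcal/mol; neither the kind of energy nor the medium changes: each number is an electronic reaction energy in the gas phase.

The 4-fluorophenyl member's reaction energy at B3LYP/def2-SVP amounts to -17.4 kcal/mol, the phenoxy member's to -16.2 kcal/mol; the 4-fluorophenyl member's reaction energy is the lower of the two, by 1.2 kcal/mol.

For the reaction energy at B3LYP-D3(BJ)/def2-SVP the calculation returns -16.2 kcal/mol for the 4-fluorophenyl member and -15.7 kcal/mol for the phenoxy member; with a difference of 0.5 kcal/mol no lower member is named.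

The difference, the phenoxy member's reaction energy less the 4-fluorophenyl member's, is what a formal exchange would cost or give: the phenoxy member's reaction forwards together with the 4-fluorophenyl member's backwards.

From B3LYP/def2-SVP to B3LYP-D3(BJ)/def2-SVP, +1.2 kcal/mol is the shift of the 4-fluorophenyl member's reaction energy and +0.5 kcal/mol that of the phenoxy member's; the difference was +1.2 kcal/mol and becomes +0.5 kcal/mol: a change of 0.7 kcal/mol.

Within the class (399 counted pairs from 336 reactions), signs aside, the median is 1.0 kcal/mol for a reaction energy's shift and 0.3 kcal/mol for a difference's change, and 0.7 kcal/mol bounds the change in eight pairs out of ten; of 312 pairs with a lower member at B3LYP/def2-SVP, that member is still the lower at B3LYP-D3(BJ)/def2-SVP in 297, the other one in 1, and the call is too close in 14; that count includes this pair.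

If a further pair from the class is to be judged, carry the difference at B3LYP/def2-SVP over unchanged; eight times out of ten the difference at B3LYP-D3(BJ)/def2-SVP lies within 0.7 kcal/mol of that; the lower member stays the lower in 297 of 312 pairs that can be ranked; single reaction energies are shifted at least twice as much, 1.0 kcal/mol against 0.3 kcal/mol in the median; the accuracy of either level is not what these counts test.

In this pair the difference changes by 0.7 kcal/mol, within the rule's 0.7 kcal/mol; the 4-fluorophenyl member lies lower at B3LYP/def2-SVP, while at B3LYP-D3(BJ)/def2-SVP no lower member can be named.

How often such an estimate holds was counted on some computed cases of the class; for further cases it may hold less often.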